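The reactant `CC(C)O[CH2:2][CH2:7][S@@:1](C)=[O:5]` is a two-carbon chain with an ether oxygen on one end and a sulfoxide sulfur on the other: C2 bears the isopropoxy group, C7 bears S1, and S1 carries a methyl group and O5. The step as drawn is `CC(C)O[CH2:2][CH2:7][S@@:1](C)=[O:5]>>CC(C)O[CH:2]=[CH2:7].C[S:1][OH:5]`. The step drawn here, read from left to right, is a sulfoxide syn elimination.

Each of the two chain carbons is a methylene in the reactant. C2 has H2 and a second hydrogen beside its ether oxygen and its bond to C7, while C7 has two hydrogens, C2 and S1. S1 is a stereocentre with a defined configuration as drawn; its neighbours are C7, the methyl carbon and O5, and O5 is drawn doubly bonded to it. The molecule is neutral, and no formal charge is drawn on any atom. The hydrogen that moves, H2, stands on the carbon that bears the ether oxygen, and that carbon is one atom removed from S1.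

Two bonds break: H2-C2, and C7-S1, which detaches the sulfur from the chain. One bond forms: H2-O5, between that hydrogen and the oxygen on sulfur. C2-C7 rises to a double bond, and S1-O5 drops to a single bond. One molecule gives two. One product, `[CH2:7]=[CH:2]OC(C)C`, is isopropyl vinyl ether, in which the new double bond joins C2, which bears the ether oxygen, and C7, now a terminal methylene. The other, `C[S:1][OH:5]`, is methanesulfenic acid: S1 bears the methyl group and O5, and O5 now bears the former H2. S1 is a stereocentre in the reactant alone. The isopropyl group and the methyl group on sulfur keep every bond they have as drawn.

The geometries come from B3LYP-D3(BJ)/def2-SVP; the barriers, electronic energies in the gas phase, count from the reactant at its lowest located minimum. The barrier of this step: 27.3 kcal/mol at B3LYP-D3(BJ)/def2-SVP; 34.4 kcal/mol at B3LYP-D3(BJ)/def2-TZVP; the move, +7.1 kcal/mol. The class's own record, 60 steps computed alike: a median move of +6.5 kcal/mol, eight of ten from +5.7 kcal/mol to +7.4 kcal/mol: this step lies inside that span. In eight of ten or more of these steps the class's median, added to the barrier at B3LYP-D3(BJ)/def2-SVP, gave the barrier at B3LYP-D3(BJ)/def2-TZVP to within 0.9 kcal/mol: on a next step of the class computed alike allow for that much. For this step too the sum came within the allowance: 33.8 kcal/mol, 0.6 kcal/mol from its barrier at B3LYP-D3(BJ)/def2-TZVP; with nothing added the two barriers lie 7.1 kcal/mol apart; this step is itself among the 60 steps counted.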